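`O=[c:9]1[o:6][n:5][c:7](-[c:1]2cccc(-c3cc(F)cc(F)c3)c2)[o:8]1`

A carbonyl oxygen sits on C9 and a substituted phenyl ring on C7 in the step `O=[c:9]1[o:6][n:5][c:7](-[c:1]2cccc(-c3cc(F)cc(F)c3)c2)[o:8]1>>O=[C:9]=[O:6].Fc1cc(F)cc(-c2ccc[c:1]([N:5]=[C:7]=[O:8])c2)c1`. The step drawn here, read from left to right, is a loss of carbon dioxide from a dioxazolone to an isocyanate (the Lossen type). The reactant side is a single molecule, `O=[c:9]1[o:6][n:5][c:7](-[c:1]2cccc(-c3cc(F)cc(F)c3)c2)[o:8]1`, built on a five-membered ring of two carbon atoms, two oxygen atoms and one nitrogen atom. Within that ring, O6 is bonded to N5 and O8 to C9; outside it, C7 is bonded to C1, a carbon of the phenyl ring. Both positions next to C1 on that phenyl ring carry hydrogen, and a position meta to C1 bears a second benzene ring, which has two fluorine atoms, each meta to the link between the rings. N5, O6, O8 and the ring carbons C7 and C9 carry no hydrogen. The product side consists of two separate molecules. One is carbon dioxide, `O=[C:9]=[O:6]`, in which C9 carries O6 and the carbonyl oxygen. The other is the isocyanate `[O:8]=[C:7]=[N:5][c:1]1cccc(-c2cc(F)cc(F)c2)c1`, with its chain of N5, C7 and O8. One new bond appears on this side: C1-N5 forms, so N5 stands on the phenyl ring where C7 stood. Three bonds of the reactant are gone: C1-C7, N5-O6 and C9-O8 break. C7-O8 rises to a double bond in the isocyanate, and O6-C9 rises to a double bond in carbon dioxide. Both reaction energies are taken between the separate, relaxed molecules of the two sides, the reactant side's energy being taken off the product side's; throughout this class one molecule becomes two; a single level serves throughout, B3LYP-D3(BJ)/def2-SVP in the gas phase, for geometries and harmonic frequencies too; free energies are for ideal gases at 298.15 K, each species at 1 atm. This step's reaction energy is -41.3 kcal/mol in electronic energy and -55.4 kcal/mol in free energy: a correction of -14.1 kcal/mol. -12.7 kcal/mol is the entropy term by itself: splitting one molecule into two trades vibration for translation and rotation; zero-point energy and thermal enthalpy make up the other -1.4 kcal/mol of the correction. Whatever the class, over 8,144 computed steps in which one molecule becomes two, the largest with 24 non-hydrogen atoms, the corrections centre on a median of -15.1 kcal/mol, with four in five between -17.1 kcal/mol and -13.3 kcal/mol; where no class is known, take 15.1 kcal/mol off the electronic reaction energy and keep a margin of 2.0 kcal/mol. That margin comes from the steps counted, most of which lose a small molecule, and does not hold for every class: many steps that split a molecule take off about 18 kcal/mol. Set apart as this class, 256 counted steps show a median correction of -14.1 kcal/mol, with -14.6 kcal/mol to -13.7 kcal/mol for four in five; the step told here stands inside that range. For a further step of the class: take 14.1 kcal/mol off its electronic reaction energy to obtain the one in free energy; margin 0.5 kcal/mol (how far that range reaches from its median); both margins are on the correction between the two kinds of energy, neither on the level's own error. On this step, by the count of molecules alone, -41.3 kcal/mol less 15.1 kcal/mol gives -56.4 kcal/mol, 1.0 kcal/mol from the computed -55.4 kcal/mol: inside the count's margin of 2.0 kcal/mol. With the class's median, -41.3 kcal/mol less 14.1 kcal/mol, the estimate for this step, -55.4 kcal/mol, meets the computed value to the tenth; the nearer estimate is the class's.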